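`C[C:3]([CH:1]=[CH2:9])=[CH2:2].COC(=O)[C:5](F)=[CH2:7]`

On C5 of `[CH2:7]=[C:5](F)C(=O)OC` sit a fluorine and the ester group, and C7, the other carbon of that double bond, is a methylene end. In `[CH2:9]=[CH:1][C:3](=[CH2:2])C` a methyl group stands on C3, next to the methylene end C2, while C1 and the methylene end C9 carry only hydrogen. The step as drawn is `C[C:3]([CH:1]=[CH2:9])=[CH2:2].COC(=O)[C:5](F)=[CH2:7]>>COC(=O)[C@@:5]1(F)[CH2:2][C:3](C)=[CH:1][CH2:9][CH2:7]1`. As drawn, from left to right, this step is a Diels-Alder reaction. Two bonds form, C2-C5 and C9-C7, and a six-membered ring closes. C1-C3 rises to a double bond, while C9-C1, C3-C2 and C7-C5 each drop to a single bond. The transition state treated here is endo, with the ester carbonyl group s-cis to the C7-C5 double bond and the reacting atoms in a ring of six.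

From the structures one would expect both new bonds to form in one transition state. The forecaster reasoned that the barrier should pay for bending the two planar systems toward each other. The forecaster reasoned that the ester group lowers the empty orbital of the dienophile, and that the methyl group raises the filled orbital of the diene. It judged the pairing of C2 with C5 to be the less favourable one, and it expected a penalty for that. The forecaster expected the new quaternary carbon C5 to push the barrier up somewhat. The forecaster reasoned that turning two pi bonds into two single bonds should make the step downhill, and it expected the quaternary carbon and the fluorine to reduce the gain a little.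

How high is the saddle point? What follows is electronic energy at ωB97M-V/def2-TZVP on geometries from B3LYP-D3(BJ)/def2-SVP in the gas phase, with each barrier counted from the separated molecules, wherever nothing else is named. The calculation finds an 18.8 kcal/mol barrier at ωB97M-V/def2-TZVP//B3LYP-D3(BJ)/def2-SVP in the gas phase, in electronic energy, above the separated molecules. The blind forecast of 19.5 kcal/mol for the barrier in electronic energy above the separated molecules at ωB97M-V/def2-TZVP//B3LYP-D3(BJ)/def2-SVP in the gas phase came out 0.7 kcal/mol too high, which counts as a hit.

The same saddle point carries other barriers. The first correction yields a 20.1 kcal/mol barrier at ωB97M-V/def2-TZVP//B3LYP-D3(BJ)/def2-SVP in the gas phase, in electronic energy with zero-point energy, above the separated molecules. Enthalpy brings a 19.5 kcal/mol barrier at ωB97M-V/def2-TZVP//B3LYP-D3(BJ)/def2-SVP in the gas phase, in enthalpy, above the separated molecules. Free energy brings a 33.3 kcal/mol barrier at ωB97M-V/def2-TZVP//B3LYP-D3(BJ)/def2-SVP in the gas phase, in free energy (harmonic, 1 atm), above the separated molecules. Low modes handled after Grimme give a 33.8 kcal/mol barrier at ωB97M-V/def2-TZVP//B3LYP-D3(BJ)/def2-SVP in the gas phase, in free energy (low modes after Grimme, 1 atm), above the separated molecules. The standard state of a free energy for a dissolved species is the reference concentration at which each molecule is taken to stand, and changing that reference changes the value. On the molar standard state, the harmonic treatment gives a 31.4 kcal/mol barrier at ωB97M-V/def2-TZVP//B3LYP-D3(BJ)/def2-SVP in the gas phase, in free energy (harmonic, 1 M), above the separated molecules. The low-mode treatment on that standard state gives a 31.9 kcal/mol barrier at ωB97M-V/def2-TZVP//B3LYP-D3(BJ)/def2-SVP in the gas phase, in free energy (low modes after Grimme, 1 M), above the separated molecules. The geometry's own level offers the matching shift: at B3LYP-D3(BJ)/def2-SVP in the gas phase, free energy (low modes after Grimme, 1 M) in place of electronic energy raises the barrier, counted from the separated molecules, by 13.1 kcal/mol.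

The barrier also depends on the method applied to the fixed geometries. Level after level on the same structures (the saddle point and the minima on both sides, from B3LYP-D3(BJ)/def2-SVP), the barrier in electronic energy above the separated molecules in the gas phase reads 10.8 kcal/mol at B3LYP-D3(BJ)/def2-SVP, 15.9 kcal/mol at M06-2X/6-311+G(d,p), 18.1 kcal/mol at ωB97X-D/6-311+G(d,p), 19.8 kcal/mol at ωB97X-D/def2-TZVP and 18.8 kcal/mol at ωB97M-V/def2-TZVP. Taken one at a time, set against B3LYP-D3(BJ)/def2-SVP, M06-2X/6-311+G(d,p)//B3LYP-D3(BJ)/def2-SVP raises the barrier, counted from the separated molecules, by 5.1 kcal/mol; both barriers are in electronic energy in the gas phase. Next, set against B3LYP-D3(BJ)/def2-SVP, ωB97X-D/6-311+G(d,p)//B3LYP-D3(BJ)/def2-SVP raises the barrier, counted from the separated molecules, by 7.3 kcal/mol; both barriers are in electronic energy in the gas phase. Finally, set against B3LYP-D3(BJ)/def2-SVP, ωB97X-D/def2-TZVP//B3LYP-D3(BJ)/def2-SVP raises the barrier, counted from the separated molecules, by 9.0 kcal/mol; both barriers are in electronic energy in the gas phase.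

The path ends in the ring. The step shows a -42.3 kcal/mol reaction energy at ωB97M-V/def2-TZVP//B3LYP-D3(BJ)/def2-SVP in the gas phase, in electronic energy, between the minima at the two ends of the path. The calculation adds a -39.3 kcal/mol reaction energy at B3LYP-D3(BJ)/def2-SVP in the gas phase, in electronic energy, between the minima at the two ends of the path. It also records a -49.5 kcal/mol reaction energy at ωB97M-V/def2-TZVP//B3LYP-D3(BJ)/def2-SVP in the gas phase, in electronic energy, between the separate, relaxed molecules of the two sides. The blind forecast of -37.0 kcal/mol for the reaction energy in electronic energy between the separate, relaxed molecules of the two sides at ωB97M-V/def2-TZVP//B3LYP-D3(BJ)/def2-SVP in the gas phase came out 12.5 kcal/mol too high.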